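`COc1ccccc1C[C:5]#[CH:6].C[S:4][OH:8]`

Which bonds have to be made and broken among C5, C6, S4, O8 and H8 in `COc1ccccc1C[C:5]#[CH:6].C[S:4][OH:8]>>COc1ccccc1C[C:5](=[CH2:6])[S@@:4](C)=[O:8]`?

As drawn, from left to right, this step is a syn addition of a sulfenic acid to an alkyne over five centres, giving the vinyl sulfoxide.

Two bonds form, C6-H8 and C5-S4, and one breaks, O8-H8. C6-C5 is a triple bond on the left of the drawing and a double bond on the right.

What sits at these atoms in each starting molecule? The alkyne `[CH:6]#[C:5]Cc1ccccc1OC` ends in C6, which carries one hydrogen. The other alkyne carbon, C5, carries a methylene group, and that group is joined to a benzene ring with a methoxy group on the neighbouring ring carbon. In the sulfenic acid `C[S:4][OH:8]`, S4 bears a methyl group and O8, and O8 bears H8.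

Which alkyne carbon receives which atom? The sulfur atom S4 goes to the inner carbon C5, and H8 goes to the terminal carbon C6.

What is new in the product `[CH2:6]=[C:5](Cc1ccccc1OC)[S@@:4](C)=[O:8]`? C6 is a methylene end, C5 bears S4, and S4 is a stereocentre with a double bond to O8.

Gas phase, electronic energies, barriers from the separated molecules; the geometries come from B3LYP-D3(BJ)/def2-SVP.

12.0 kcal/mol at M06-2X/def2-TZVP, 11.2 kcal/mol at ωB97M-V/def2-TZVP: this step's barrier moves by -0.8 kcal/mol between the two.

Computed alike, 338 steps of its class show a median move of -0.6 kcal/mol; eight of ten are found in the span from -1.1 kcal/mol to -0.3 kcal/mol: this step lies inside that span.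

Take the barrier at M06-2X/def2-TZVP of a next step computed alike and add the median of its class; the barrier at ωB97M-V/def2-TZVP should lie within 0.5 kcal/mol of that: eight of ten or more of the counted steps lay inside.

Left as it stands, this step's 12.0 kcal/mol at M06-2X/def2-TZVP lies 0.8 kcal/mol from its barrier at ωB97M-V/def2-TZVP; after the median is added the sum, 11.4 kcal/mol, stands 0.2 kcal/mol away, within the allowance.

This step is itself among the 338 steps counted.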